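`CC(C)(c1cccc(Cl)c1)[C:5]#[CH:4].C[S:3][OH:1]>>CC(C)(c1cccc(Cl)c1)[C:5](=[CH2:4])[S@@:3](C)=[O:1]`

`COC(=O)OC(C)(C)[C:5]#[CH:4].C[S:3][OH:1]>>COC(=O)OC(C)(C)[C:5](=[CH2:4])[S@@:3](C)=[O:1]`

The pair shown is made of two reactions of a single class: from left to right as drawn, a syn addition of a sulfenic acid to an alkyne over five centres, giving the vinyl sulfoxide each time.

The single change between the two structures is one group: the 3-chlorophenyl member carries a 3-chlorophenyl ring at the position where the methoxycarbonyloxy member carries a methoxycarbonyloxy group, bound through an oxygen atom. In each member, the left-hand side holds two molecules. One is a terminal alkyne with the triple bond C4-C5: C4 bears a hydrogen, and C5 bears a carbon that carries two methyl groups and the changed group. The other is the sulfenic acid, in which S3 bears a methyl group and O1, and O1 bears H1. The right-hand side holds one molecule, the vinyl sulfoxide. Two bonds stand there that are absent on the left-hand side: C4-H1 and C5-S3. One bond of the left-hand side is gone: O1-H1. C4-C5, drawn triple on the left-hand side, is drawn double on the right-hand side, with C4 now a methylene end that bears the former H1 and C5 bearing S3. The sulfur and oxygen of the right-hand side are drawn as a sulfoxide, joined by a double bond. On both sides the changed group stands further off from the atoms whose bonds change: its attaching atom is bonded to the carbon next to C5.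

The same structures, optimised at B3LYP-D3(BJ)/def2-SVP, are used for both kinds of energy, and the harmonic frequencies come from that level; either member's reaction energy is a difference between the separate, relaxed molecules of the two sides: right-hand side less left-hand side; lower means further towards the negative; at 1.0 kcal/mol or less apart, two reaction energies are too close to call; what is compared throughout is the reaction energy at B3LYP-D3(BJ)/def2-SVP in the gas phase; in the free energies the temperature is 298.15 K and each molecule is an ideal gas at 1 atm; both reactions join two molecules into one; the entropy lost with the free motion of two molecules enters only the free energy, with a plus sign.

The 3-chlorophenyl member has a reaction energy of -27.6 kcal/mol in electronic energy, the methoxycarbonyloxy member one of -29.9 kcal/mol: the methoxycarbonyloxy member is lower in reaction energy by 2.3 kcal/mol.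

The 3-chlorophenyl member's reaction energy in free energy amounts to -10.7 kcal/mol, the methoxycarbonyloxy member's to -14.1 kcal/mol; the difference comes to 3.4 kcal/mol, and the lower value belongs to the methoxycarbonyloxy member.

On paper, the methoxycarbonyloxy member's reaction forwards and the 3-chlorophenyl member's backwards add up to an exchange, whose energy is the methoxycarbonyloxy member's reaction energy less the 3-chlorophenyl member's.

The step from electronic energy to free energy changes the reaction energy of the 3-chlorophenyl member by +16.9 kcal/mol and that of the methoxycarbonyloxy member by +15.8 kcal/mol; with its sign, the difference is -2.3 kcal/mol before and -3.4 kcal/mol after the change, 1.1 kcal/mol apart.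

For this class the count runs over 217 pairs, which draw on 172 reactions: the median shift of a reaction energy is 14.9 kcal/mol in size, the median change of a difference 0.4 kcal/mol; eight in ten differences change by 0.8 kcal/mol or less; of 144 pairs with a lower member in electronic energy, that member is still the lower in free energy in 135, the other one in none, and the call is too close in 9; this pair was itself counted.

On a further pair from this class, the difference in free energy can be put equal to the one in electronic energy, a rule that is off by 0.8 kcal/mol or less eight times out of ten; of the 144 ranked pairs the ranking survives in 135; for a single reaction energy the median shift is 14.9 kcal/mol, two times the difference's 0.4 kcal/mol or more; what is measured is the change of the kind of energy, not the error of the harmonic treatment.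

Carried over unchanged, this pair's difference would be off by 1.1 kcal/mol, outside the 0.8 kcal/mol allowed; and the methoxycarbonyloxy member keeps the lower reaction energy from electronic energy to free energy.

How often such an estimate holds was counted on some computed cases of the class; for further cases it may hold less often.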